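Question: for the opening of `[O:7]1[CH:8]2[O:1][CH:3]12` to `[O:7]=[CH:3][CH:8]=[O:1]`, how high is the barrier, how long are the two breaking bonds at the transition state, and where on the path does that transition state lie?

The forecaster could see the two drawn structures, the list of bonds that change, the level of theory and the medium. It saw no energy, no length and no bond order from the calculation.

The drawing shows this. In the reactant C3 and C8 are bonded to each other, and each of the two oxygen atoms, O1 and O7, bridges both carbons. Two three-membered rings thus share one carbon-carbon edge. On the way to the product C8-O7 breaks and C3-O1 breaks. C8-O1 rises to a double bond, and C3-O7 rises to a double bond. The carbon-carbon link stays, and each carbon ends as an aldehyde carbon. The reacting atoms at the transition state form a ring of four atoms.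

From these structures the forecaster reasoned that the driving force would be very large, since two small rings open and two carbonyl groups appear. It therefore expected a transition state that looks like the reactant. The forecaster argued that the two breaking bonds would need only some stretching before the oxygen lone pairs could begin to build the new double bonds. The symmetry of the cage should make both bonds lengthen alike, so the forecaster assumed one and the same distance for both, stretched but short of broken. The forecaster thought the barrier should be low for a process that breaks bonds, yet it still expected a real climb.

Now the calculation, beginning with geometry. The starting structure has C8-O7 measuring 1.45 Å at the reactant end of the path and C3-O1 measuring 1.45 Å. The saddle point, which carries a single imaginary frequency of 342i cm-1, has C8-O7 measuring 1.54 Å at the transition state. For this bond, the forecast of 1.85 Å for C8-O7 is 0.31 Å longer than the calculated value. Its partner appears as C3-O1 measuring 1.54 Å. The forecast of 1.85 Å for C3-O1 is 0.31 Å longer than the calculated value. In the motion across the saddle point, C8-O7 makes up 50% of the stretching of the two breaking bonds in the imaginary mode.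

Next comes the question of how far the bonding has changed. A word on terms: by bond order is meant the Wiberg bond order in the IAO basis, by charge the IAO charge, at B3LYP-D3(BJ)/def2-SVP. The optimised saddle point has C8-O7 with a bond order of 0.82 at the transition state and C3-O1 with a bond order of 0.82. The two bonds that become carbonyl bonds appear as C8-O1 with a bond order of 1.03 and C3-O7 with a bond order of 1.03. Put as progress, on average the two breaking bonds stand at 12% of their change in bond order. On the position of the saddle point along the path, the blind forecast that the transition state would be early holds: this is an early transition state.

The energies remain. The convention is this: unless something else is named, an energy here is an electronic energy at ωB97M-V/def2-TZVP on geometries from B3LYP-D3(BJ)/def2-SVP in the gas phase, and a barrier is counted from the minimum at the reactant end of the path. Between its two end points the step has a reaction energy of -74.4 kcal/mol in electronic energy between the minima at the two ends of the path at ωB97M-V/def2-TZVP//B3LYP-D3(BJ)/def2-SVP in the gas phase. The climb to the saddle point comes out as a 0.8 kcal/mol barrier in electronic energy above the minimum at the reactant end of the path at ωB97M-V/def2-TZVP//B3LYP-D3(BJ)/def2-SVP in the gas phase. Against that number, the blind forecast of 24.0 kcal/mol for the barrier in electronic energy above the minimum at the reactant end of the path at ωB97M-V/def2-TZVP//B3LYP-D3(BJ)/def2-SVP in the gas phase lies 23.2 kcal/mol over the calculated value.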